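`CC[C:9]#[N+:1][CH2-:6].CC[C:3]#[CH:4]>>CC[C:9]1=[N:1][CH2:6][CH:4]=[C:3]1CC`

`CC[C:9]#[N+:1][CH2-:6].c1csc([C:3]#[CH:4])c1>>CC[C:9]1=[N:1][CH2:6][CH:4]=[C:3]1c1cccs1`

Read from left to right, both reactions drawn here are of one class: each is a 1,3-dipolar cycloaddition of a nitrile ylide to an alkyne.

One thing differs between the two drawings: the group on C3 of the alkyne, ethyl in the ethyl member and 2-thienyl in the 2-thienyl member. That thienyl ring is a five-membered ring containing sulfur, joined to C3 through the ring carbon next to the sulfur. C3 is itself a reacting atom, so the varied group sits directly on an atom that gets a new bond. The other alkyne carbon, C4, is terminal and carries a hydrogen. The ylide is the same molecule in both members: a chain of C9, N1 and C6, with an ethyl group on C9, a formal plus charge on N1 and a formal minus charge on C6, the methylene end. In both members two bonds form, C9-C3 and C6-C4, and no bond breaks as drawn. C3-C4 drops to a double bond, and the ylide's carbon-nitrogen triple bond is drawn as a double bond in the product. Each product is a five-membered ring of C9, N1, C6, C4 and C3, with C6 as its methylene carbon. The ethyl group on C9 and the varied group on C3 stand on neighbouring ring atoms.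

For either member a barrier is the height above the separated molecules; at 1.0 kcal/mol or less a gap counts as too close to call; all barriers here are electronic energies in the gas phase; no structure is optimised anew for either level: the geometries are those of B3LYP-D3(BJ)/def2-SVP.

At B3LYP-D3(BJ)/def2-SVP, the ethyl member has a barrier of 6.1 kcal/mol and the 2-thienyl member one of 3.9 kcal/mol: the 2-thienyl member has the lower barrier, by 2.2 kcal/mol.

At ωB97M-V/def2-TZVP the barrier is 8.5 kcal/mol for the ethyl member and 7.0 kcal/mol for the 2-thienyl member; the 2-thienyl member's is the lower by 1.5 kcal/mol.

The ethyl member's barrier moves by +2.4 kcal/mol from B3LYP-D3(BJ)/def2-SVP to ωB97M-V/def2-TZVP, the 2-thienyl member's by +3.1 kcal/mol; with its sign, as the 2-thienyl member's barrier less the ethyl member's, the gap reads -2.2 kcal/mol and then -1.5 kcal/mol: a move of 0.7 kcal/mol.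

Across 242 counted pairs of 245 reactions in this class, a single barrier moves by a median of 2.7 kcal/mol, the gap of a pair by a median of 0.4 kcal/mol, signs left aside; eight of ten gaps stay within 0.7 kcal/mol; of the 167 pairs whose gap is called at B3LYP-D3(BJ)/def2-SVP, the order at ωB97M-V/def2-TZVP is the same in 131, the reverse in none and too close to call in 36; this pair is one of those counted.

As for a further pair of this class, carry the gap over from B3LYP-D3(BJ)/def2-SVP to ωB97M-V/def2-TZVP unchanged and allow 0.7 kcal/mol, which covers eight cases of ten; the barriers themselves move at least twice as far: 2.7 kcal/mol in the median against 0.4 kcal/mol; these numbers leave aside how near either level comes to the truth.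

For this pair the gap's move is 0.7 kcal/mol: within the 0.7 kcal/mol that covers eight cases of ten; the 2-thienyl member has the lower barrier at B3LYP-D3(BJ)/def2-SVP and at ωB97M-V/def2-TZVP alike: the order holds.

How often such an estimate holds was counted on some computed cases of the class; for further cases it may hold less often.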